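What can the drawing settle by itself? Here is the step: `C1CCN([C:2]2=[CH:9][CH2:5]C[CH2:7]2)C1>>C1CCN([C:2]2=[CH:7]C[CH:5]=[CH:9]2)C1.[H][H]`. The nitrogen of a saturated amine ring sits on C2, and C2 carries the double bond to C9. C5 stands next to C9 and bears H5. C7 stands next to C2 and bears H7. One unlabelled methylene links C5 and C7. Which bonds have to change? C5-H5 and H7-C7 break, and H7-H5 forms. C7-C2 and C9-C5 rise to double bonds, and C2-C9 drops to a single bond.

The step drawn here, read from left to right, is a loss of dihydrogen from a five-membered ring (a 1,4-elimination across the ring).

What should that cost, judged from the structures alone? The forecaster reasoned that two strong carbon-hydrogen bonds must be largely broken before the hydrogen-hydrogen bond is well formed. It reasoned that the ring would be poorly shaped for bringing the two hydrogens together. The forecaster expected the nitrogen to lighten the cost somewhat. The forecaster judged the overall reaction clearly uphill. It reasoned that two carbon-hydrogen bonds would be exchanged for one hydrogen-hydrogen bond and one extra carbon-carbon pi bond. It expected the conjugation gained in the diene to offset this only in part. The forecaster reasoned that the reactant already enjoys conjugation with the nitrogen.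

Before any figure can be trusted, its terms have to be known. Unless something else is named, an energy here is an electronic energy at ωB97M-V/def2-TZVP on geometries from B3LYP-D3(BJ)/def2-SVP in the gas phase, and a barrier is counted from the reactant at its lowest located minimum.

How high, then, is the saddle point? The calculation arrives at a 64.8 kcal/mol barrier in electronic energy above the reactant at its lowest located minimum at ωB97M-V/def2-TZVP//B3LYP-D3(BJ)/def2-SVP in the gas phase. On that height, the blind forecast of 62.0 kcal/mol for the barrier in electronic energy above the reactant at its lowest located minimum at ωB97M-V/def2-TZVP//B3LYP-D3(BJ)/def2-SVP in the gas phase lies 2.8 kcal/mol under the calculated value.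

What happens once vibrations count? Zero-point energy is the vibrational energy that a molecule keeps even at absolute zero. With that term the calculation holds a 59.6 kcal/mol barrier in electronic energy with zero-point energy above the reactant at its lowest located minimum at ωB97M-V/def2-TZVP//B3LYP-D3(BJ)/def2-SVP in the gas phase. Enthalpy comes next, as a 59.2 kcal/mol barrier in enthalpy above the reactant at its lowest located minimum at ωB97M-V/def2-TZVP//B3LYP-D3(BJ)/def2-SVP in the gas phase. And the free energy? Its figure is a 60.0 kcal/mol barrier in free energy (harmonic, 1 atm) above the reactant at its lowest located minimum at ωB97M-V/def2-TZVP//B3LYP-D3(BJ)/def2-SVP in the gas phase. Put as a shift, going from electronic energy to free energy (harmonic, 1 atm) at B3LYP-D3(BJ)/def2-SVP in the gas phase lowers the barrier, counted from the reactant at its lowest located minimum, by 4.8 kcal/mol.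

Do the low modes need separate care? For them the calculation holds a 60.0 kcal/mol barrier in free energy (low modes after Grimme, 1 atm) above the reactant at its lowest located minimum at ωB97M-V/def2-TZVP//B3LYP-D3(BJ)/def2-SVP in the gas phase. The standard state is the last thing to check: here stands a 60.0 kcal/mol barrier in free energy (harmonic, 1 M) above the reactant at its lowest located minimum at ωB97M-V/def2-TZVP//B3LYP-D3(BJ)/def2-SVP in the gas phase, and beside it a 60.0 kcal/mol barrier in free energy (low modes after Grimme, 1 M) above the reactant at its lowest located minimum at ωB97M-V/def2-TZVP//B3LYP-D3(BJ)/def2-SVP in the gas phase.

From where is the count begun? The minimum at the reactant end of the path is a starting point of its own, and from it the calculation reaches a 64.4 kcal/mol barrier in electronic energy above the minimum at the reactant end of the path at ωB97M-V/def2-TZVP//B3LYP-D3(BJ)/def2-SVP in the gas phase.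

What of the end of the step, with the two products apart? There the calculation places a 33.3 kcal/mol reaction energy in electronic energy between the separate, relaxed molecules of the two sides at ωB97M-V/def2-TZVP//B3LYP-D3(BJ)/def2-SVP in the gas phase. The blind forecast of 30.0 kcal/mol for the reaction energy in electronic energy between the separate, relaxed molecules of the two sides at ωB97M-V/def2-TZVP//B3LYP-D3(BJ)/def2-SVP in the gas phase lies 3.3 kcal/mol under the calculated value.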